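Trust nothing that cannot be read off the structures, and begin at the reactant end of the path, with the reaction as drawn: `COc1cccc([C:3]#[C:5][CH2:6][S:8][CH:2]=[CH2:1])c1>>COc1cccc([C:3]([CH2:1][CH:2]=[S:8])=[C:5]=[CH2:6])c1`. On the left, S8 holds two carbons. One is C2, the inner carbon of a vinyl group whose outer methylene end is C1. The other is C6, a methylene joined to C5, and C5 is triply bonded to C3, which carries the ring with the methoxy group. On the right, C3 keeps that ring, takes C1 as a new neighbour and belongs to the allene C3, C5, C6, while S8 is attached to C2 alone.

As drawn, from left to right, this step is a propargyl Claisen-type [3,3]-sigmatropic rearrangement to an allene.

Compare the two sides bond by bond. C1-C3 forms. S8-C6 breaks. C2-S8 rises to a double bond, and C1-C2 drops to a single bond. C6-C5 rises to a double bond. C5-C3 is triple on the left and double on the right. The reacting atoms are C1, C2, S8, C6, C5 and C3, and at the transition state they form a ring of six atoms.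

Heights and distances have to come from the calculation. For the heights, unless something else is named, barriers are counted from the minimum at the reactant end of the path and given in electronic energy, in the gas phase, at B3LYP-D3(BJ)/def2-SVP. For the bonds, bond orders are Wiberg bond orders in the IAO basis and charges are IAO charges.

How far apart do C1 and C3 stand at the opening of the stretch in which the bonds change, and how long is S8-C6? 2% of the way along the stretch of the path in which the bonds change, the electronic energy at B3LYP-D3(BJ)/def2-SVP in the gas phase lies 7.5 kcal/mol above the minimum at the reactant end of the path; C1-C3 measures 2.84 Å (bond order 0.02), S8-C6 measures 1.91 Å (0.89).

The next thing to test is the top of the climb. Where does the transition state lie? The transition state is reached at 50% of the stretch of the path in which the bonds change. How high does it stand? The climb comes out as a 22.2 kcal/mol barrier above the minimum at the reactant end of the path, in electronic energy at B3LYP-D3(BJ)/def2-SVP in the gas phase. Beside that figure stands a 28.5 kcal/mol barrier above the minimum at the reactant end of the path, in electronic energy at ωB97M-V/def2-TZVP//B3LYP-D3(BJ)/def2-SVP in the gas phase.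

Does the transition state count as early, late or central in its bonds? At the transition state the two forming and breaking bonds stand, on average, at 47% of their change in bond order; under 40% counts as early and over 60% as late, so it is central; the per cent of the stretch measures something else, the place on the way. Along the path the bonds change in one stage.

One more look at the same atoms: what do C1-C3 and S8-C6 measure further on? 74% of the way along the stretch of the path in which the bonds change, the electronic energy at B3LYP-D3(BJ)/def2-SVP in the gas phase lies 11.1 kcal/mol above the minimum at the reactant end of the path; C1-C3 measures 1.68 Å (bond order 0.83), S8-C6 measures 2.58 Å (0.14). The path goes on beyond the point at 74% of that stretch: the energy there is still 17.3 kcal/mol above the minimum at the product end of the path. The calculation finds a reaction energy that comes to -6.2 kcal/mol between the minima at the two ends of the path, in electronic energy at B3LYP-D3(BJ)/def2-SVP in the gas phase.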